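I read the drawing before anything else: `[CH:1]#[CH:8].FC(F)O[BH:3]OC(F)F>>FC(F)O[B:3](OC(F)F)[CH:1]=[CH2:8]`. I take the boron side first. B3 carries the hydrogen H3 and two oxygens. Each oxygen holds a difluoromethyl group. The two groups are alike, so the two oxygens on B3 are alike as well. Those groups stay in place on both sides of the arrow. Now the carbon side. C1 and C8 are joined by a triple bond. Each carries one hydrogen of its own, and nothing else sits on either carbon. The two carbons carry the same groups, so the labels alone tell them apart. In the drawing on the right, B3 stands on C1 and the former H3 stands on C8. Two bonds form, C1-B3 and C8-H3. One bond breaks, B3-H3. C1-C8 is triple on the left and double on the right.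

The step drawn here, read from left to right, is a hydroboration of an alkyne by a free monomeric borane, boron and hydrogen adding to one side over four centres.

I now follow C1, C8, B3 and H3 along the path. Two conventions come with that. The level is B3LYP-D3(BJ)/def2-SVP in the gas phase and the energies are given in electronic energy, unless something else is named; a barrier is counted from the complex of the two partners. The bond orders are of Wiberg's kind, in the IAO basis.

I begin with C1-B3, C8-H3 and B3-H3. At 3% of the stretch of the path in which the bonds change the electronic energy at B3LYP-D3(BJ)/def2-SVP in the gas phase is 14.6 kcal/mol above the complex of the two partners, with C1-B3 at 2.34 Å (bond order 0.16), C8-H3 at 2.42 Å (0.00), B3-H3 at 1.20 Å (0.94).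

Next I go to the top of the climb. Where does the transition state lie? The transition state comes at 49% of the stretch of the path in which the bonds change. How high does it stand? The climb comes out as a barrier of 24.4 kcal/mol in electronic energy above the complex of the two partners at B3LYP-D3(BJ)/def2-SVP in the gas phase. Beside it stands a barrier of 25.3 kcal/mol in electronic energy above the complex of the two partners at ωB97M-V/def2-TZVP//B3LYP-D3(BJ)/def2-SVP in the gas phase. By bond order, how far have the three bonds come at that point? The three forming and breaking bonds have made 31% of their change in bond order at the transition state, on average: by that measure (under 40% early, over 60% late) it is early; where it lies on the way, in per cent of the stretch, is another measure. Which of the two new bonds has come further there? C1-B3 is further along than C8-H3 at the transition state. And how does B3-H3 stand against C1-B3? At the transition state, B3-H3 is less advanced than C1-B3.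

The path has a single stage. Do the bonds change together or one after the other? Along the path C1-B3 changes before C8-H3, and along the path C1-B3 changes before B3-H3.

Now I watch H3 with its two partners, B3 and C8. At 74% of the stretch of the path in which the bonds change the electronic energy at B3LYP-D3(BJ)/def2-SVP in the gas phase is 4.6 kcal/mol above the complex of the two partners, with C1-B3 at 1.56 Å (bond order 0.89), C8-H3 at 1.18 Å (0.69), B3-H3 at 1.54 Å (0.22). At 74% of that stretch the path is not yet at its end: the energy there lies 54.7 kcal/mol above the minimum at the product end of the path. For the step as drawn I have a reaction energy of -50.1 kcal/mol in electronic energy between the minima at the two ends of the path at B3LYP-D3(BJ)/def2-SVP in the gas phase.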